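The bonds to be made and broken all lie among the labelled atoms of `COc1ccccc1[C:1]1=[C:7](C)[CH2:2][O:9][C:5](=O)[CH2:8]1>>COc1ccccc1[C:1]([C:7](C)=[CH2:2])=[CH2:8].O=[C:5]=[O:9]`. The left side is the single molecule `COc1ccccc1C1=C(C)COC(=O)C1`, and the right side holds the diene `C=C(C)C(=C)c1ccccc1OC` and carbon dioxide `O=C=O`. As drawn, from left to right, this step is a retro-hetero-Diels-Alder loss of carbon dioxide from a 3,6-dihydro-2-pyranone to a diene.

Which bonds are cut outright? There are two, and both lie in the ring of the reactant. This ring is six-membered and holds one oxygen atom. Going round it, the atoms run C1, C7, C2, O9, C5, C8 and back to C1. C8-C5 joins the methylene carbon C8 to the carbonyl carbon C5, and it breaks. C2-O9 joins the methylene carbon C2 to the ring oxygen O9, and it breaks as well. The two bonds flank O9-C5, so the cuts fall on either side of that one link and open the ring in two places.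

What is made in their place? Every pair of atoms bonded on the right is already bonded on the left, so the change lies in the order of existing bonds. C8-C1 rises to a double bond. C7-C2 rises to a double bond. O9-C5 rises to a double bond. C1-C7 drops to a single bond. The one carbon-carbon double bond of the ring, drawn between C1 and C7, thus gives way to two carbon-carbon double bonds on either side of that link.

What do the reacting atoms carry beyond these bonds? C1 bears a phenyl ring, and that ring has a methoxy group on the carbon next to its point of attachment. C7 bears a methyl group. C2 and C8 are methylene carbons, each with two hydrogens and no other substituent. C5 bears the carbonyl oxygen, which has no label and is double-bonded to C5 on both sides of the reaction. O9 bears nothing beyond its two ring neighbours.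

What is left at the end? The four carbons C8, C1, C7 and C2 remain as an open chain, the diene. Its two ends, C8 and C2, are methylene ends. Its two inner carbons, C1 and C7, still hold the methoxyphenyl group and the methyl group. The second product holds C5, O9 and the carbonyl oxygen as carbon dioxide.

How far a bond has come means the share that it has made of its change in Wiberg bond order between the path's two ends; energies are electronic, at B3LYP-D3(BJ)/def2-SVP, in the gas phase, counted from the minimum at the reactant end of the path. The step has a barrier of 37.0 kcal/mol and a reaction energy of +1.1 kcal/mol. The saddle point has C8-C5 at 1.71 Å (bond order 0.68) and C2-O9 at 2.27 Å (bond order 0.24).

There the two breaking bonds have come 52% of their way on the mean; in its class, 409 steps computed alike, the median is 53% and eight of ten lie between 50% and 56%: this step lies inside that span. Halved at the median of their reaction energies, -0.4 kcal/mol, these steps show a median of 53% at the saddle points of the half with the lower reaction energies and of 54% in the other half: within a point of each other: in this class the two halves do not part; this step is of the half with the higher reaction energies. Beside two other classes computed alike, from the most downhill on, each with its median reaction energy and the median of how far the bonds have come at its saddle points: a retro-Diels-Alder loss of dinitrogen from the bicyclic adduct of an azine and an alkene, 196 steps: -35.2 kcal/mol, 39%; a transfer of two hydrogens from an amine borane to a carbonyl group, 97 steps: -15.3 kcal/mol, 38%; this step's class, 409 steps: -0.4 kcal/mol, 53%.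

Of every 100 steps of this step's class 0 have the bond in C8-C5's place further along at the saddle point, 100 the one in C2-O9's place, and in 0 the two are level or no call can be made; in this step C2-O9 is the further along. On a next step of this step's class allow for 3 points to either side of the class's median: eight of ten or more of its steps lie within that.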